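In `C[C@@H:1]1[CH2:6][c:10]2[cH:2][cH:7][cH:11][cH:3][c:5]21>>C/[CH:1]=[c:5]1/[c:10](=[CH2:6])[cH:2][cH:7][cH:11][cH:3]1` one bond has to be broken, C1-C6, and no new pair of atoms has to be joined. What has to be made is double-bond character on bonds that already exist: C1-C5 rises to a double bond, and C10-C6 rises to a double bond.

Which atoms carry this change? The reactant `C[C@@H:1]1[CH2:6][c:10]2[cH:2][cH:7][cH:11][cH:3][c:5]21` is a four-membered ring of C1, C6, C10 and C5, fused at C10-C5 to a six-membered ring of C10, C2, C7, C11, C3 and C5. C1 bears the methyl group and one hydrogen, and C6 is a methylene group. C5 and C10 belong to both rings.

What becomes of the four-membered ring? C1-C6 is the side that joins the two saturated ring carbons, and when it breaks the ring is open. C1 stays bonded to C5 and C6 stays bonded to C10, so two neighbouring atoms of the six-membered ring each carry a one-carbon arm. The product `C=c1cccc/c1=C\C` has both arms as double bonds outside that ring.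

What happens to the six-membered ring? It stays closed, with all six atoms in place, but the benzene ring of the reactant is gone. C10-C5 drops to a single bond, and C10-C2 drops to a single bond. C2-C7 rises to a double bond, and C11-C3 rises to a double bond. As drawn, the product ring holds these two double bonds.

What happens at C1? It is a stereocentre in the reactant, with the methyl group, a hydrogen, C5 and C6 as its four partners. In the product it is a carbon of a double bond, with the methyl group, a hydrogen and C5 as its three partners, and the stereocentre is gone.

How high is the barrier to this opening?

Each number in a solvent rests on single points at the gas-phase geometries, in electronic energy at B3LYP-D3(BJ)/def2-SVP, and is set against the gas phase; the barrier is counted from the minimum at the reactant end of the path; up to 0.5 kcal/mol counts as about the same.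

The opening of the four-membered ring has a barrier of 39.7 kcal/mol in the gas phase.

For acetonitrile, the conductor-like model lowers the barrier by 0.5 kcal/mol; SMD raises it by 0.2 kcal/mol: both count as about the same as in the gas phase.

For toluene, the conductor-like model lowers the barrier by 0.3 kcal/mol; SMD raises it by 0.6 kcal/mol: the first counts as about the same as in the gas phase.

Acetonitrile and toluene leave the barrier about where the other does, 0.2 kcal/mol apart, both in the conductor-like model.

The charges are IAO charges.

The labelled atoms are C1 and C6 at the ends of the bond that breaks, C5 and C10 of the ring fusion, and C2, C7, C11 and C3 of the six-membered ring; at them C1-C6 breaks, C1-C5 rises to a double bond, C10-C6 rises to a double bond, C2-C7 rises to a double bond, C11-C3 rises to a double bond, C10-C5 drops to a single bond and C10-C2 drops to a single bond.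

The labelled atoms bear about as much charge, whatever its sign, at the transition state as at the reactant end of the path.

Of every 100 steps computed alike whose labelled atoms bear about as much charge, signs aside, at the transition state, acetonitrile in the conductor-like model lowers the barrier in 48, leaves it about the same in 35 and raises it in 17: this step is one of the 35 with about the same barrier; in SMD acetonitrile leaves this step's barrier about the same.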